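As drawn in `COC(=O)[CH:2]=[N+:6]=[N-:8].C[C:5]#[C:1]Br>>COC(=O)[C@@H:2]1[N:6]=[N:8][C:1](Br)=[C:5]1C`, an ester group sits on C2, a methyl group on C5 and a bromine atom on C1. As drawn, from left to right, this step is a 1,3-dipolar cycloaddition of a diazo compound to an alkyne.

The diazo compound `COC(=O)[CH:2]=[N+:6]=[N-:8]` holds three of the reacting atoms in one chain, C2, N6 and N8 in a row. C2 carries one hydrogen and is bonded to the carbonyl carbon of the methyl ester, which places the ester group directly on the carbon end of the chain. N6, in the middle, carries a formal positive charge, and the terminal N8 a formal negative charge. Neither nitrogen bears a substituent. The alkyne `C[C:5]#[C:1]Br` supplies the other two reacting atoms, C5 and C1, joined by a triple bond. C5 bears the methyl group and C1 bears the bromine atom, and neither alkyne carbon carries a hydrogen.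

Two bonds form between the reactants in the same step: C2-C5 and N8-C1. The pairing as drawn joins the ester-bearing carbon to the methyl-bearing carbon, and the terminal nitrogen to the bromine-bearing carbon. C2-N6 drops to a single bond, and C5-C1 drops to a double bond. N6-N8 is drawn as a double bond on both sides of the arrow. The formal charges of the diazo group are absent from the drawn product.

The product `COC(=O)[C@@H:2]1[N:6]=[N:8][C:1](Br)=[C:5]1C` is a five-membered ring that runs C2, N6, N8, C1, C5 and back to C2. Every atom of the two reactants is still present in it. C2 now has four neighbours, namely its hydrogen, the ester carbon, N6 and C5, and it is drawn with a defined configuration. C5 stands between C2 and C1 and still bears the methyl group. C1 stands between C5 and N8 and still bears the bromine atom. At the saddle point the reacting atoms form a ring of five atoms, and the ester carbonyl group there is s-trans to the C2-N6 bond.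

A bond's progress is the share made of its change in Wiberg bond order from end to end of the path; the energies, electronic, in the gas phase, at B3LYP-D3(BJ)/def2-SVP, count from the complex of the two partners. This step's barrier is 24.4 kcal/mol and its reaction energy -40.5 kcal/mol. At the saddle point C2-C5 measures 2.31 Å (bond order 0.27) and N8-C1 measures 2.24 Å (bond order 0.27). At the saddle point the two forming bonds have come 27% of their way on the mean; its class, 233 steps computed alike, has a median of 27%, with eight of ten from 23% to 30%: this step lies inside that span. These steps split at their median reaction energy, -44.0 kcal/mol: the more downhill half has its saddle points at a median of 25%, the other half at 28%: in this class the bonds have come less far at the saddle points of the more downhill steps; this step is of the less downhill half. Three classes computed alike, in the order of their median reaction energies, each with that median and with the median of how far the bonds have come at its saddle points: this step's class, 233 steps: -44.0 kcal/mol, 27%; a six-electron ring closure of a dienylketene to a cyclohexa-2,4-dienone, 94 steps: -28.2 kcal/mol, 28%; a four-electron ring opening of a 1-azetine, 284 steps: -6.2 kcal/mol, 46%. Within 4 points of the median of this step's class: there lie eight of ten or more of its steps, and so much a next step of the class has to allow for; less far the more downhill that next step is.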